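Let us start with what is drawn on the board. One molecule is `C1CC1[C:8]([CH:6]=[CH2:1])=[O:7]`: the carbonyl carbon C8 carries a cyclopropyl group on one side and the vinyl unit C6, C1 on the other, and O7 is its oxygen. C1 is a terminal methylene end. The partner is `C1[CH:3]=[CH:2]1`, a three-membered ring whose two alkene carbons, C2 and C3, are bridged by one methylene group. The product is `C1CC1[C:8]1=[CH:6][CH2:1][C@@H:3]2C[C@@H:2]2[O:7]1`.

Reading the two sides against each other, C1-C3 forms and O7-C2 forms. C6-C8 rises to a double bond. C1-C6 drops to a single bond, C8-O7 drops to a single bond, and C3-C2 drops to a single bond. The cyclopropyl group on C8 is untouched, and the small ring of the partner ends up fused to the new oxygen-containing ring. At the saddle point the reacting atoms form a ring of six atoms, and the approach we located is the exo one.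

Now we need energies, and a convention for them: the level is B3LYP-D3(BJ)/def2-SVP in the gas phase and the energies are given in electronic energy, unless something else is named; a barrier is counted from the separated molecules. All structures were optimised at that level alone, and every other level is a single point on them. How high is the barrier there? What does each other level do to that number?

We take the shifts before the barriers, one level after another. We begin with the dispersion term: at B3LYP-D3(BJ)/def2-SVP, in electronic energy, the D3(BJ) dispersion term lowers the barrier, counted from the separated molecules, by 6.5 kcal/mol. Next, with another basis set as well, in electronic energy in the gas phase, the change from B3LYP-D3(BJ)/def2-SVP to B3LYP/6-31G(d)//B3LYP-D3(BJ)/def2-SVP raises the barrier, counted from the separated molecules, by 6.1 kcal/mol. Keeping the dispersion term, in electronic energy in the gas phase, the change from B3LYP-D3(BJ)/def2-SVP to B3LYP-D3(BJ)/def2-TZVP//B3LYP-D3(BJ)/def2-SVP raises the barrier, counted from the separated molecules, by 3.0 kcal/mol. Then, in electronic energy in the gas phase, the change from B3LYP-D3(BJ)/def2-SVP to PBE0-D3(BJ)/def2-TZVP//B3LYP-D3(BJ)/def2-SVP moves the barrier, counted from the separated molecules, by 0.9 kcal/mol, which counts as about the same. As for the remaining level, in electronic energy in the gas phase, the change from B3LYP-D3(BJ)/def2-SVP to ωB97M-V/def2-TZVP//B3LYP-D3(BJ)/def2-SVP raises the barrier, counted from the separated molecules, by 6.6 kcal/mol.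

With the shifts on the board we can write the barriers beside them: keeping the structures of the saddle point and of the minima on both sides as B3LYP-D3(BJ)/def2-SVP gave them, the barrier in electronic energy above the separated molecules in the gas phase is 9.7 kcal/mol at B3LYP-D3(BJ)/def2-SVP, 15.8 kcal/mol at B3LYP/6-31G(d), 16.3 kcal/mol at B3LYP/def2-SVP, 12.7 kcal/mol at B3LYP-D3(BJ)/def2-TZVP, 10.6 kcal/mol at PBE0-D3(BJ)/def2-TZVP and 16.3 kcal/mol at ωB97M-V/def2-TZVP.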